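If I take one saddle point and work it out again at other levels, how far apart do the barriers come out?

Let us begin with the structures, ahead of any energy. The step as drawn is `CCO[C:7](=[CH2:4])[CH2:2][S@+:5](C)[CH-:8]C(=O)OC>>CCO[C:7]([CH2:4][C@@H:8](C(=O)OC)[S:5]C)=[CH2:2]`. Look at the atoms that react. C8 bears the formal negative charge, one hydrogen and the methyl ester group, and it is bonded to S5. S5 bears the formal positive charge and a methyl group, and its third bond goes to C2, a methylene. Next to C2 stands C7, which carries the ethoxy group and a double bond to the methylene end C4.

Now read the right side of the arrow. C4-C8 forms, and C2-S5 breaks. C7-C2 rises to a double bond, and C4-C7 drops to a single bond. C8 keeps the ester group and S5, and the ethoxy group stays on C7. S5 ends up neutral, with its methyl group and C8 as its two neighbours, and both formal charges are gone.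

As drawn, from left to right, this step is a [2,3]-sigmatropic rearrangement of an allylic sulfonium or ammonium ylide.

Now to your question. The saddle point and the minima on both sides of it were optimised at B3LYP-D3(BJ)/def2-SVP, the geometry's own level. B3LYP-D3(BJ)/def2-TZVP and M06-2X/6-311+G(d,p) are single points on those geometries. What does each of these two levels do to the barrier, and how high is the barrier at each? Here the level is B3LYP-D3(BJ)/def2-SVP in the gas phase, energies are told in electronic energy and a barrier is measured from the reactant at its lowest located minimum, save where something else is named.

Take the shifts ahead of the barriers. Begin with the level that keeps the functional and has another basis set. With B3LYP-D3(BJ)/def2-SVP as the reference, B3LYP-D3(BJ)/def2-TZVP//B3LYP-D3(BJ)/def2-SVP gives a barrier, counted from the reactant at its lowest located minimum, that is 2.6 kcal/mol higher, in electronic energy in the gas phase. Then comes the level with another functional and another basis set. With B3LYP-D3(BJ)/def2-SVP as the reference, M06-2X/6-311+G(d,p)//B3LYP-D3(BJ)/def2-SVP gives a barrier, counted from the reactant at its lowest located minimum, that is 5.9 kcal/mol higher, in electronic energy in the gas phase.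

Now the barriers themselves, in the same order of levels. With the saddle point and the minima on both sides kept as optimised at B3LYP-D3(BJ)/def2-SVP, the barrier in electronic energy above the reactant at its lowest located minimum in the gas phase comes to 7.6 kcal/mol at B3LYP-D3(BJ)/def2-SVP, 10.2 kcal/mol at B3LYP-D3(BJ)/def2-TZVP and 13.5 kcal/mol at M06-2X/6-311+G(d,p).

What about the energy between the two ends of the step? The calculation gives a reaction energy of -37.8 kcal/mol in electronic energy between the reactant and the product, each at its lowest located minimum at B3LYP-D3(BJ)/def2-SVP in the gas phase. Next comes a reaction energy of -33.1 kcal/mol in electronic energy between the reactant and the product, each at its lowest located minimum at B3LYP-D3(BJ)/def2-TZVP//B3LYP-D3(BJ)/def2-SVP in the gas phase. The third level gives a reaction energy of -40.3 kcal/mol in electronic energy between the reactant and the product, each at its lowest located minimum at M06-2X/6-311+G(d,p)//B3LYP-D3(BJ)/def2-SVP in the gas phase.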